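The groups at the reacting atoms can be read straight off the drawing: `C[C:7]([CH3:2])=[CH:10][C-:4](C)[N+:1]#[C:9]c1ccccc1F>>C[C:7](=[CH2:2])/[CH:10]=[C:4](C)\[N:1]=[CH:9]\c1ccccc1F`. The step drawn here, read from left to right, is a [1,6] shift of hydrogen from a methyl group, cis to the dipole on the far carbon of the vinyl group, to the nitrile carbon of a C-vinyl nitrile ylide, giving a 2-azatriene.

On the left, C2 is a methyl carbon with three hydrogens, one of them named H2. C2 sits on C7, which also carries a second methyl group and a double bond to C10, a carbon with one hydrogen. C10 is bonded to C4, which bears the formal minus charge and a methyl group of its own. C4 is bonded to N1, which bears the formal plus charge and a triple bond to C9. C9 has no hydrogen in the drawing. Its other neighbour is a benzene ring with a fluorine on the ring carbon next to the point of attachment. Counted along the chain, C2, C7, C10, C4, N1 and C9 make six atoms, with the giving carbon at one end and the receiving carbon at the other.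

In the step, H2-C2 breaks and H2-C9 forms. C2-C7 rises to a double bond, C10-C4 rises to a double bond, and C7-C10 drops to a single bond. New in the product are a methylene end at C2 and a hydrogen on C9, which is now doubly bonded to N1 and still carries the fluorinated ring. N1 and C4 bear no formal charge there.

Electronic energies in the gas phase, barriers from the reactant at its lowest located minimum; both levels on geometries from B3LYP-D3(BJ)/def2-SVP. At B3LYP/def2-SVP this step's barrier is 11.7 kcal/mol, at B3LYP-D3(BJ)/def2-SVP 11.0 kcal/mol: a move by -0.7 kcal/mol. In its class, 166 steps computed alike, the same change comes to -1.9 kcal/mol in the median and to between -3.2 kcal/mol and -0.7 kcal/mol in eight of ten: this step lies at the upper edge of that span. Take what B3LYP/def2-SVP gives for the barrier of a next step computed alike, add the class's median, and the result estimates the B3LYP-D3(BJ)/def2-SVP barrier within an allowance of 1.3 kcal/mol: no fewer than eight of ten counted steps lay within the allowance. By themselves this step's two barriers differ by 0.7 kcal/mol; after the median is added the sum, 9.8 kcal/mol, stands 1.2 kcal/mol away, within the allowance; here the barrier at B3LYP/def2-SVP taken as it is lies nearer than the sum. None of the 166 steps counted is this step.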